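Notes to self on a pair of 1,3-shifts. What the drawings show: in `N[O:1][C:5](=O)[N:9]=[C:3](N)N` the oxygen O1 is bonded to the carbonyl carbon C5, C5 is bonded to N9, and N9 is double-bonded to C3, which carries two amino groups. The step is `N[O:1][C:5](=O)[N:9]=[C:3](N)N>>N[O:1][C:3](N)(N)[N:9]=[C:5]=O`. The bond C3-O1 forms and the bond C5-O1 breaks, with O1, C5, N9 and C3 as a ring of four atoms at the transition state. In the product C5 is an isocyanate carbon, and C3 has four single bonds. The other member is `C[O:1][C:5](=O)[N:9]=[C:3](N)N`, going to `C[O:1][C:3](N)(N)[N:9]=[C:5]=O`. The one change is the group on O1, amino or methyl. It sits directly on the atom that gives up one bond and takes up another.

What would one expect from the structures alone? The forecaster reasoned that a methoxy oxygen would share its lone pairs strongly with the carbonyl group, and that this extra bonding to C5 would have to be given up on the way. It thought that the methoxy oxygen would be a poor leaving group. For the amino member the forecaster argued that the neighbouring nitrogen should pull density off O1 and should make its departure from C5 easier. The lone pair on that nitrogen was expected to help O1 attack C3 as well. The forecaster assumed that contacts of the amino hydrogens within the reactant would take back part of this advantage. The forecaster expected the amino member to react more easily, by a moderate margin.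

Conventions before any energy: the level is ωB97M-V/def2-TZVP//B3LYP-D3(BJ)/def2-SVP in the gas phase and the energies are given in electronic energy, unless something else is named; a barrier is counted from the minimum at the reactant end of the path. On which member: the blind forecast that the amino member would have the lower barrier holds: the barrier in electronic energy above the minimum at the reactant end of the path at ωB97M-V/def2-TZVP//B3LYP-D3(BJ)/def2-SVP in the gas phase for the methyl member, 42.3 kcal/mol, is higher than that for the amino member, 39.1 kcal/mol. The blind forecast of 3.0 kcal/mol for the gap by which the amino member would lie below the other, both barriers taken in electronic energy above the minimum at the reactant end of the path at ωB97M-V/def2-TZVP//B3LYP-D3(BJ)/def2-SVP in the gas phase, came out 0.2 kcal/mol too small, which counts as a hit. Set side by side, the barrier in electronic energy above the minimum at the reactant end of the path at ωB97M-V/def2-TZVP//B3LYP-D3(BJ)/def2-SVP in the gas phase of the amino member lies 3.2 kcal/mol below that of the methyl member.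

Now the two transition states, for which bond orders are Wiberg bond orders in the IAO basis and charges are IAO charges, at B3LYP-D3(BJ)/def2-SVP. The varied group is on O1, and the bond to ask about is C3-O1: the share of its change in bond order that C3-O1 has made at the transition state of the amino member, 40%, is smaller than that at the transition state of the methyl member, 48%. Within the amino member, C5-O1 is further along than C3-O1 at the transition state of the amino member. For the remaining quantities, the two members are about the same in the share of its change in bond order that C5-O1 has made, the charge on C3 and the charge on C5, all at the transition state. The oxygen itself carries -0.48 e on O1 at the transition state of the amino member and -0.50 e on O1 at the transition state of the methyl member. As for the position on the path, the transition state is central in both members. Where the step ends: the reaction energy in electronic energy between the minima at the two ends of the path at ωB97M-V/def2-TZVP//B3LYP-D3(BJ)/def2-SVP in the gas phase for the amino member, 15.6 kcal/mol, is lower than that for the methyl member, 17.8 kcal/mol.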